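At the reactant end of the path nothing has reacted yet, and I have two small molecules to look at. One is `C#Cc1ccccn1`, a six-membered pyridine ring with an alkyne on the carbon next to the ring nitrogen. The other is `CSO`, a sulfenic acid: a sulfur with a methyl group on one side and an oxygen on the other, and that oxygen carries a hydrogen. With labels on the atoms that take part, the change as drawn is `c1ccc([C:4]#[CH:8])nc1.C[S:3][OH:5]>>C[S@@:3](/[CH:8]=[CH:4]/c1ccccn1)=[O:5]`. As drawn, from left to right, this step is a syn addition of a sulfenic acid to an alkyne over five centres, giving the vinyl sulfoxide.

Now I read the labels the way I read any scheme. C4 is the alkyne carbon attached to the ring, and C8 is the terminal alkyne carbon with its own hydrogen. S3 is the sulfur, O5 the oxygen on it, and H5 the hydrogen on O5. In the product S3 is bonded to C8, the former H5 is bonded to C4, and O5 is still on S3, now drawn as the sulfoxide oxygen. So two bonds form, C4-H5 and C8-S3, and one breaks, O5-H5. C4 and C8, joined by a triple bond in the alkyne, are joined by a double bond in the product, and S3-O5 goes from a single to a double bond as drawn. The pyridine ring stays on C4.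

What I want from the calculation is a height and a place for the barrier, and a view of the bonds on the way. One note on the numbers: the setting, unless another is named: electronic energy, B3LYP-D3(BJ)/def2-SVP, the gas phase, with a barrier measured from the complex of the two partners. By bond order is meant the Wiberg bond order in the IAO basis. The path runs in one stage.

Start the walk at S3 and C8, and at H5 on O5. At 25% of the stretch of the path in which the bonds change, the electronic energy at B3LYP-D3(BJ)/def2-SVP in the gas phase is 20.0 kcal/mol above the complex of the two partners, with C4-H5 at 1.72 Å (bond order 0.14), C8-S3 at 2.46 Å (0.25), O5-H5 at 1.02 Å (0.71).

Where does the transition state lie? 39% of the stretch of the path in which the bonds change lies before the transition state.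

How high does the path climb? The calculation gives a barrier of 22.1 kcal/mol at B3LYP-D3(BJ)/def2-SVP in the gas phase, in electronic energy, above the complex of the two partners. Beside it stands a barrier of 23.5 kcal/mol at ωB97M-V/def2-TZVP//B3LYP-D3(BJ)/def2-SVP in the gas phase, in electronic energy, above the complex of the two partners.

How far have the three bonds come at that point? At the transition state the three forming and breaking bonds stand, on average, at 37% of their change in bond order; under 40% counts as early and over 60% as late, so it is early; the per cent of the stretch measures something else, the place on the way.

Then look again at H5, the atom shared by C4-H5 and O5-H5, and at S3 on C8. At 50% of the stretch of the path in which the bonds change, the electronic energy at B3LYP-D3(BJ)/def2-SVP in the gas phase is 14.6 kcal/mol above the complex of the two partners, with C4-H5 at 1.15 Å (bond order 0.70), C8-S3 at 2.25 Å (0.62), O5-H5 at 1.52 Å (0.19). From the point at 50% of that stretch the energy has 28.3 kcal/mol yet to fall to the minimum at the product end of the path. The step as a whole comes out with a reaction energy of -13.7 kcal/mol at B3LYP-D3(BJ)/def2-SVP in the gas phase, in electronic energy, between the minima at the two ends of the path. A basis as small as def2-SVP describes oxidised sulfur poorly. This step's reaction energy is better taken from ωB97M-V/def2-TZVP, which on the same geometries gives -22.8 kcal/mol.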